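On seeing `C[CH:2](C)[c:5]1c(=O)on(C(=O)N2CCCCCC2)c1C.C1([N:3]([O:1])C(=O)c2c1cccc2)=O>>O=c1[c:5](c(C)n(C(=O)N2CCCCCC2)o1)[C:2](C)C.C1(=O)c2c(cccc2)C(=O)[N:3]1[OH:1]` the forecaster thought that the electrophilic oxygen-centred radical of the phthalimide oxyl would take the tertiary hydrogen H2 from the isopropyl group on C5. Read left to right, the step is a hydrogen atom transfer to the phthalimide N-oxyl radical. The forecaster was given the drawings, the changing bonds, the method and the questions, but no number.

How readily should C2-H2 give up its hydrogen? The forecaster reasoned that the radical left on C2 would be tertiary. The forecaster reasoned that this radical could delocalise into the ring double bond at C5 and, mistakenly, toward the ring carbonyl group, which sits on the middle carbon of the allyl unit and is only cross-conjugated. The forecaster concluded that C2-H2 should be well below the strength of the same bond in an ordinary tertiary alkane.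

What should the new bond pay back? The forecaster judged that H2-O1 would be of moderate strength because the nitroxyl radical would be stabilised. The forecaster expected the step to be close to thermoneutral.

What should add to the barrier? The forecaster argued that the electron-poor ring would reduce the hydridic character of H2 and disfavour the polar charge transfer that would help an electrophilic radical. The forecaster also expected full planar conjugation at C2 to cost something with the isopropyl group set between the ring methyl group and the ring carbonyl group. Both effects should push the barrier slightly above that of a simple benzylic tertiary hydrogen.

Where should H2 stand at the transition state? The forecaster expected H2 near the centre between C2 and O1. The forecaster reasoned that C2-H2 would be clearly stretched. The forecaster reasoned that H2-O1 would be the shorter of the two because a bond to oxygen should be intrinsically shorter.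

Now the calculation. Gas-phase electronic energy is meant, measured from the complex of both partners. The neural network potential OrbMol v2 yielded the coordinates and energies. The potential imitates ωB97M-V/def2-TZVPD. Every electronic energy carries a correction from a small network trained on like steps at the potential's target DFT level.

How high is the climb? The calculation arrives at a 20.9 kcal/mol barrier. The blind guess of 15.0 kcal/mol for the barrier ended up 5.9 kcal/mol too low. Next to it stands a reaction energy of 6.9 kcal/mol between the minima at either end, where the products stay together as one complex. At this level and between these minima, the step is more uphill than the nearly thermoneutral one that the forecaster expected. Only one starting conformer and arrangement of the partners was followed.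

How do the bonds beside the transfer look? The bond from the ring to C2 appears as C5-C2 measuring 1.50 Å at the path's reactant end, C5-C2 measuring 1.47 Å at the transition state and C5-C2 measuring 1.41 Å in the path's last minimum. At the phthalimide nitrogen the optimised structures have an N3-O1 distance of 1.25 Å at the path's reactant end, N3-O1 measuring 1.32 Å in the transition structure and N3-O1 measuring 1.36 Å in the path's last minimum.

What of the bond that breaks? The computed geometries show C2-H2 measuring 1.09 Å at the path's reactant end and C2-H2 measuring 1.27 Å at the transition state. The guess of 1.30 Å for C2-H2 proved 0.03 Å too long.

And the bond that forms? The calculation places H2-O1 measuring 0.98 Å at the path's end beside H2-O1 at 1.30 Å in the transition state. The forecast of 1.21 Å for H2-O1 turned out 0.09 Å too short. The electronic energies contain no zero-point energy, while a hydrogen moves in this step.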